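Question: for the addition of `[NH:2]=[C:1]=O` to `C=C[C:8](=[CH2:6])[NH2:3]`, giving `[H]/N=C(/C=C)CC(N)=O`, how high is the barrier, how long are the changing bonds at the saddle point, and where on the path does that point lie?

The forecaster could see the drawn structures of both reactants and of the product, the list of bonds that change, and the method and medium that were asked for. It could see no energy, no length and no bond order from the calculation. To fix the names, partner A is `C=C[C:8](=[CH2:6])[NH2:3]`, which bears N3, C6, C8 and H3, and partner B is `[NH:2]=[C:1]=O`, which bears C1 and N2. From the drawings alone the bookkeeping is plain. C6-C1 forms and N2-H3 forms, while N3-H3 breaks. C6-C8 drops to a single bond, and C8-N3 rises to a double bond. C1-N2 drops to a single bond. The reacting atoms C6, C8, N3, H3, N2 and C1 make up a ring of six atoms at the transition state.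

The forecaster reasoned that the amino nitrogen pushes electron density toward the terminal carbon of partner A, so that this carbon would attack the central carbon of partner B. It thought that carbon the most electrophilic site of partner B, because it stands between a doubly bonded oxygen and a doubly bonded nitrogen. The forecaster judged the making of the carbon-carbon bond to be the driving event and argued that passing a hydrogen between two nitrogens should be intrinsically easy. The new carbon-carbon contact was therefore expected to be roughly midway to a bond. The hydrogen was expected to sit closer to its old nitrogen than to its new one, so that the new contact to nitrogen should be noticeably stretched beyond a normal bond. The forecaster assumed that additions of this kind are moderately easy and that the two partners would already be aligned in their complex, so it guessed a barrier on the moderate side. With the carbon-carbon bond in mid-formation and the hydrogen in transit, the saddle point should lie in the middle of the path.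

Now the computed geometry, beginning with the carbon-carbon contact. The optimised saddle point has C6-C1 at 1.83 Å at the transition state, against C6-C1 at 1.54 Å at the product end of the path. The blind forecast of 2.05 Å for C6-C1 at the transition state came out 0.22 Å too long. The hydrogen comes next. At the same structure the calculation finds N2-H3 at 1.54 Å and N3-H3 at 1.15 Å. On the contact of H3 with its new nitrogen, the forecast of 1.40 Å for N2-H3 came out 0.14 Å too short, which counts as a hit.

How far have the bonds come? For what follows, bond orders are Wiberg bond orders in the IAO basis and charges are IAO charges, at B3LYP-D3(BJ)/def2-SVP. In these terms C6-C1 has covered 61% of the way to its product bond order at the transition state, and N2-H3 has covered 30% of the way to its product bond order. For the bond that is given up, N3-H3 has covered 34% of the way to its product bond order. Over the whole set, the three forming and breaking bonds have made 42% of their change in bond order on average. Where the transition state lies: the blind forecast that the transition state would be central holds: the saddle point is central.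

The motion across the saddle point is described by a single imaginary frequency of 899i cm-1. Within that mode N2-H3 makes up 70% of the stretching of the three forming and breaking bonds in the imaginary mode, and C6-C1 makes up 3% of the stretching of the three forming and breaking bonds in the imaginary mode.

The energy remains. As a convention, energies are given in electronic energy at ωB97M-V/def2-TZVP//B3LYP-D3(BJ)/def2-SVP in the gas phase, unless something else is named, and a barrier is counted from the complex of the two partners. The reaction as a whole has a reaction energy in electronic energy between the minima at the two ends of the path at ωB97M-V/def2-TZVP//B3LYP-D3(BJ)/def2-SVP in the gas phase that comes to -14.2 kcal/mol. The climb to the six-membered saddle point is a barrier in electronic energy above the complex of the two partners at ωB97M-V/def2-TZVP//B3LYP-D3(BJ)/def2-SVP in the gas phase that comes to 34.5 kcal/mol. The blind forecast of 17.0 kcal/mol for the barrier in electronic energy above the complex of the two partners at ωB97M-V/def2-TZVP//B3LYP-D3(BJ)/def2-SVP in the gas phase came out 17.5 kcal/mol too low.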